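Question: which bonds have to be made and broken in `COC(=O)[c:11]1[n:4][n:7][cH:2][n:1][n:9]1.COC[C:6]#[CH:10]>>COC[C:6]1=[CH:10][C@:11]2(C(=O)OC)[N:4]=[N:7][C@H:2]1[N:1]=[N:9]2`, and what sits at the atoms that react?

The step drawn here, read from left to right, is a Diels-Alder reaction of an azine with an alkyne.

The bonds to make are C11-C10 and C2-C6; no bond between two atoms has to break, and the other changes are changes of bond order. On the left stand two molecules. `COC(=O)[c:11]1[n:4][n:7][cH:2][n:1][n:9]1` is a tetrazine, a six-membered ring in which C11 and C2 lie opposite each other, with N4 and N7 between them on one side and N1 and N9 between them on the other. `[CH:10]#[C:6]COC` is a terminal alkyne with its triple bond between C6 and C10. C11, which bears the methyl ester group, bonds to C10, the alkyne end with a hydrogen atom; C2, which bears a hydrogen atom, bonds to C6, the alkyne end with the methoxymethyl group. On the right stands one molecule, `COC[C:6]1=[CH:10][C@:11]2(C(=O)OC)[N:4]=[N:7][C@H:2]1[N:1]=[N:9]2`, a bicyclic compound with C11 and C2 as its bridgeheads, linked by three bridges of two atoms each: C10 and C6, N4 and N7, N1 and N9. Any two of these bridges close a six-membered ring through the bridgeheads. C10-C6 is a double bond on this side. N4-N7 and N9-N1 rise to double bonds, while C11-N4, C11-N9, N7-C2 and N1-C2 drop to single bonds. C11 and C2 are stereocentres as drawn.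

The two reaction energies told here are taken between the separate, relaxed molecules of the two sides, as the product side's energy less the reactant side's; in this class two molecules become one; a single level serves throughout, B3LYP-D3(BJ)/def2-SVP in the gas phase, for geometries and harmonic frequencies too. This step has an electronic reaction energy of -47.9 kcal/mol; with zero-point energy it stands at -44.5 kcal/mol: a correction of +3.4 kcal/mol. Zero-point energy is what vibrations hold even at absolute zero, and the correction is its change from the reactant side to the product side; one molecule made from two has more vibrations than the two had together. Over 30,156 computed steps of every class in which two molecules become one (up to 28 non-hydrogen atoms), the middle one of the corrections is +4.5 kcal/mol; four in five stay between +3.4 kcal/mol and +5.6 kcal/mol; so the rule by the count of molecules reads, for a step of no known class: its electronic reaction energy plus 4.5 kcal/mol, with 1.1 kcal/mol as the margin. That margin comes from the classes counted, most of them cycloadditions, and holds less often outside them. Taken by itself, this class has 182 counted steps with a median correction of +3.5 kcal/mol, and +3.0 kcal/mol to +3.9 kcal/mol holds four in five; this step's own correction lies inside that range. Knowing the class sharpens the estimate: add 3.5 kcal/mol to the electronic reaction energy of a further step to reach the one with zero-point energy, margin 0.5 kcal/mol, that range's farthest reach from its median, which covers at least four in five of the counted steps; what the margin covers is the correction's spread, not the error of a reaction energy. Here the rule by the count of molecules yields -43.4 kcal/mol and the calculation -44.5 kcal/mol: a gap of 1.1 kcal/mol, inside that rule's margin of 1.1 kcal/mol. The class's rule, worked likewise: -47.9 kcal/mol plus 3.5 kcal/mol gives -44.4 kcal/mol, and that lies 0.1 kcal/mol from the computed -44.5 kcal/mol, inside the class's margin of 0.5 kcal/mol; here the class's rule comes nearer.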